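What does it cost to close the ring in `c1nc(N(C(N2CCCc3cc(c(C=O)nc32)CN2CCN(C)CC2=O)=O)C[CH:4]=[CH2:3])[c:7]c(N[C@@H](COC)C)c1C#N>>O=Cc1c(CN2CCN(CC2=O)C)cc2CCCN(C(N3C[CH:4][CH2:3][c:7]4c3ncc(C#N)c4N[C@@H](COC)C)=O)c2n1`? What happens here is a closure of a six-membered ring by an aryl radical onto an allyl group. Read the structures before asking for any energy. C7 carries the unpaired electron in the reactant, and it is a ring carbon with two substituted neighbours: one bears the secondary amino group, the other bears the nitrogen that holds the allyl group and a carbonyl group. The cyano group stands on the same ring, next to the carbon with the amino group. C3 is the terminal methylene of the allyl group, and C4 is its inner carbon. One new bond closes the ring, C3-C7, and no drawn bond breaks. C3-C4 becomes a single bond, and the product carries its unpaired electron on C4. The aldehyde group and the other rings hold no labelled atom.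

What has to be known next? How far apart do C3 and C7 stand at the transition state? The optimised structure there has C3-C7 measuring 2.32 Å at the saddle point. And what of C3-C4, the double bond of the reactant? The computed structures show C3-C4 measuring 1.32 Å in the path's first minimum and a C3-C4 distance of 1.35 Å in the transition structure. What do the same two bonds look like in the product? There the computation finds C3-C7 of length 1.52 Å at the product end of the path and a C3-C4 distance of 1.49 Å at the end of the path.

Only now can the opening question be put to an energy. For the energies, gas-phase electronic energy is meant, measured from the reactant-side minimum. Behind both geometries and energies stands OrbMol v2 (a neural network potential). The ring closure has a barrier of 3.6 kcal/mol. Where does the step end? It comes out with a reaction energy of -34.1 kcal/mol, from start to end of the path. A single initial conformer lies behind the barrier. The potential approximates ωB97M-V/def2-TZVPD.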